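`[CH:2]#[N+:4][CH2-:1].CS/[CH:3]=[CH:9]/C`

In both reactions the same nitrile ylide, `[CH:2]#[N+:4][CH2-:1]`, adds across a trans alkene. N4 stands between the two carbon ends of the ylide: C1, a methylene end with two hydrogens, and C2, which carries one hydrogen. Two new bonds form, C1-C3 and C2-C9. C9 carries a methyl group in both alkenes. C3 carries the group that varies: methylthio in `C/[CH:9]=[CH:3]/SC` and methyl in `C/[CH:9]=[CH:3]/C`. The change sits directly on an atom that gains a bond, with sulfur joined straight to C3. The drawn product of each reaction holds a five-membered ring with one nitrogen.

The forecaster reasoned that sulfur would draw the unoccupied orbital of the alkene down toward the filled orbital of the ylide. It argued that the lone pairs on sulfur should make developing partial charges easier to accommodate than a methyl group would. The forecaster expected the methylthio member to have the lower barrier, and it guessed the size of the gap as well.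

What follows is electronic energy at ωB97M-V/def2-TZVP on geometries from B3LYP-D3(BJ)/def2-SVP in the gas phase wherever nothing else is named, with each barrier counted from the separated molecules. The blind forecast that the methylthio member would have the lower barrier holds: the barrier in electronic energy above the separated molecules at ωB97M-V/def2-TZVP//B3LYP-D3(BJ)/def2-SVP in the gas phase for the methylthio member, 7.3 kcal/mol, is lower than that for the methyl member, 10.5 kcal/mol. As to the size of the gap, the blind forecast of 1.5 kcal/mol for the gap by which the methylthio member would lie below the other, both barriers taken in electronic energy above the separated molecules at ωB97M-V/def2-TZVP//B3LYP-D3(BJ)/def2-SVP in the gas phase, came out 1.7 kcal/mol too small, which counts as a hit. In the calculation, the barrier in electronic energy above the separated molecules at ωB97M-V/def2-TZVP//B3LYP-D3(BJ)/def2-SVP in the gas phase of the methylthio member lies 3.2 kcal/mol below that of the methyl member.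

Now the transition states. The bond to look at is C1-C3, which forms at the carbon that bears the varied group. C1-C3 at the transition state of the methyl member, 2.44 Å, is shorter than that bond at the transition state of the methylthio member, 2.52 Å. Then comes C2-C9, which forms at the carbon with the unchanged methyl group. C2-C9 at the transition state of the methylthio member, 2.34 Å, is shorter than that bond at the transition state of the methyl member, 2.41 Å. Within the methylthio member, C2-C9 at the transition state of the methylthio member, 2.34 Å, is shorter than C1-C3, 2.52 Å. The optimised structure of the methyl member has lengths of 2.41 Å for C2-C9 and 2.44 Å for C1-C3 at the transition state of the methyl member.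

By bond order is meant the Wiberg bond order in the IAO basis, at B3LYP-D3(BJ)/def2-SVP. On that measure, the two members are about the same in the share of its change in bond order that C2-C9 has made and the share of its change in bond order that C1-C3 has made, all at the transition state. At the transition state of the methyl member, C1-C3 and C2-C9 are about equally far along, and C2-C9 and C1-C3 are about equally far along at the transition state of the methylthio member. As for the position on the path, the transition state is early in both members.

The step ends in `CS[C@H]1CN=C[C@@H]1C` for the methylthio member and in `C[C@@H]1C=NC[C@H]1C` for the methyl member. The reaction energy in electronic energy between the separate, relaxed molecules of the two sides at ωB97M-V/def2-TZVP//B3LYP-D3(BJ)/def2-SVP in the gas phase for the methyl member, -74.9 kcal/mol, and that for the methylthio member, -75.2 kcal/mol, are about the same.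

Does a distance at the transition state go along with the barrier in this pair?

In this pair the lower barrier in electronic energy above the separated molecules at ωB97M-V/def2-TZVP//B3LYP-D3(BJ)/def2-SVP in the gas phase goes with the longer C1-C3 distance at the transition state.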